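For the step `CC(=O)c1ccc(-c2cc[c:6](-[c:5]3[n:9][o:7][c:2](=O)[o:1]3)o2)cc1>>CC(=O)c1ccc(-c2cc[c:6]([N:9]=[C:5]=[O:1])o2)cc1.O=[C:2]=[O:7]`, which bonds change, in which sequence, and how high is the barrier?

The reactant joins a five-membered ring holding one nitrogen and two oxygens to a furan ring. The furan carbon C6 sits on C5, and C5 stands between N9 and O1. N9 is bonded to O7, O7 to C2, and C2, which bears a carbonyl oxygen, to O1. The furan's other carbon next to its ring oxygen carries a para-acetylphenyl group. As drawn, C6-N9 forms, while C6-C5, N9-O7 and C2-O1 break. C6 then carries the chain N9, C5, O1, and C2 departs with O7 and its carbonyl oxygen as carbon dioxide.

The step drawn here, read from left to right, is a loss of carbon dioxide from a dioxazolone to an isocyanate (the Lossen type).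

The forecaster reasoned that N9-O7 would be the weakest link, as a single bond between two electronegative atoms. Its stretching should leave N9 electron-deficient and draw C6 across from C5. C2-O1 was expected to lag, because carbon dioxide would be a good leaving fragment only once N9-O7 had largely let go. The furan on C6 should lower the barrier as an electron-rich migrating group, but so much bond change in one passage should still be costly. The forecaster concluded that the transition state would be central. The forecaster pictured a path that would run in two stages: nitrogen-oxygen cleavage, then migration with loss of carbon dioxide.

Now the calculation. For the energies that come next, unless the sentence names something else, read every energy as electronic energy at B3LYP-D3(BJ)/def2-SVP in the gas phase and every barrier as measured from the minimum at the reactant end of the path. By bond order is meant the Wiberg bond order in the IAO basis, by charge the IAO charge.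

The bonds to watch on the climb are N9-O7 and C2-O1. 24% of the way along the stretch of the path in which the bonds change, the electronic energy at B3LYP-D3(BJ)/def2-SVP in the gas phase lies 37.2 kcal/mol above the minimum at the reactant end of the path; C6-N9 measures 2.16 Å (bond order 0.13), C6-C5 measures 1.48 Å (0.93), N9-O7 measures 1.83 Å (0.53), C2-O1 measures 1.88 Å (0.40).

Where does the transition state lie? 32% of the stretch of the path in which the bonds change lies before the transition state. The blind forecast that the transition state would be central holds: the four forming and breaking bonds have made 43% of their change in bond order at the transition state, on average: by that measure (under 40% early, over 60% late) it is central; where it lies on the way, in per cent of the stretch, is another measure.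

How high is the transition state? The calculation gives a barrier that comes to 42.9 kcal/mol above the minimum at the reactant end of the path, in electronic energy at ωB97M-V/def2-TZVP//B3LYP-D3(BJ)/def2-SVP in the gas phase. Beside it stands a barrier that comes to 39.2 kcal/mol above the minimum at the reactant end of the path, in electronic energy at B3LYP-D3(BJ)/def2-SVP in the gas phase. The blind forecast of 35.0 kcal/mol for the barrier in electronic energy above the minimum at the reactant end of the path at B3LYP-D3(BJ)/def2-SVP in the gas phase came out 4.2 kcal/mol too low.

Do the bonds change together or one after the other? Along the path C6-N9 lags behind N9-O7, and along the path C2-O1 changes before C6-C5. As for the pair N9-O7 and C2-O1, the blind forecast that N9-O7 would change before C2-O1 along the path has the numbers leaning against it: on the climb they put C2-O1 ahead, though not by enough on every measure for a firm call. The forecast that the path would run in two stages does not hold: the path has a single stage.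

The next bonds to read are C6-N9 and C6-C5. 75% of the way along the stretch of the path in which the bonds change, the electronic energy at B3LYP-D3(BJ)/def2-SVP in the gas phase lies 1.9 kcal/mol above the minimum at the reactant end of the path; C6-N9 measures 1.48 Å (bond order 0.86), C6-C5 measures 1.70 Å (0.39), N9-O7 measures 2.58 Å (0.00), C2-O1 measures 2.44 Å (0.02). At 75% of that stretch the path is not yet at its end: the energy there lies 50.2 kcal/mol above the minimum at the product end of the path. The step as a whole shows a reaction energy that comes to -48.3 kcal/mol between the minima at the two ends of the path, in electronic energy at B3LYP-D3(BJ)/def2-SVP in the gas phase.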